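When this ring throws out sulfur dioxide, does the path to the E-alkene or the path to the Z-alkene have the lower barrier?

I read this the way I read any drawing on a synthesis plan: bonds first, figures afterwards. The starting material is `C[C@H]1C=C(c2ccc(F)cc2)CS1(=O)=O`, a five-membered ring with one sulfur in it. Labelled for the atoms that matter, the same ring is `C[C@H:5]1[CH:4]=[C:8](c2ccc(F)cc2)[CH2:3][S:7]1(=O)=O`. S7 carries two oxygens and is joined to C5 and to C3. C5 bears the methyl group and is a stereocentre, and C3 is a plain methylene. The ring double bond runs between C4 and C8, and C8 carries the para-fluorophenyl group.

Sulfur dioxide leaves with S7. C5-S7 breaks and C3-S7 breaks. The carbons left behind reorganise: C5-C4 rises to a double bond, C8-C3 rises to a double bond, and C4-C8 drops to a single bond. No new atom comes in and no hydrogen moves. Neither the methyl group nor the para-fluorophenyl group appears among the changing bonds; each rides along on its carbon.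

That list of bonds serves both paths. They part by name alone: one ends in the E-alkene, `C[C@H:5]1[CH:4]=[C:8](c2ccc(F)cc2)[CH2:3][S:7]1(=O)=O>>C/[CH:5]=[CH:4]/[C:8](c1ccc(F)cc1)=[CH2:3].O=[S:7]=O`, and the other in the Z-alkene, `C[C@H:5]1[CH:4]=[C:8](c2ccc(F)cc2)[CH2:3][S:7]1(=O)=O>>C/[CH:5]=[CH:4]\[C:8](c1ccc(F)cc1)=[CH2:3].O=[S:7]=O`. The difference lies in the alkene between C5 and C4, which is E on one path and Z on the other.

A word on terms before any bond gets judged: by bond order is meant the Wiberg bond order in the IAO basis, by charge the IAO charge, at B3LYP-D3(BJ)/def2-SVP.

Three things are open. How far has each carbon-sulfur bond come at the top of the climb? How high is that top on each path? And what tells the two tops apart?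

Take the E-alkene path to begin with. Two bonds to sulfur have to go, one to the methyl-bearing C5 and one to the methylene C3. Which of them has come further at the top? At the E-alkene transition state, C3-S7 is less advanced than C5-S7. Now the Z-alkene path, at its own saddle point: at the Z-alkene transition state, C3-S7 is less advanced than C5-S7. Where along the way does that point stand, nearer the ring or nearer the separated products? In the calculation, the transition state is central in both paths.

Next comes the height of the climb. Both climbs start from the same ring. Barriers are counted from the reactant at its lowest located minimum; unless something else is named they are given in electronic energy, in the gas phase, at ωB97M-V/def2-TZVP//B3LYP-D3(BJ)/def2-SVP. With the two paths side by side, going from the Z-alkene path to the E-alkene path lowers the barrier in electronic energy above the reactant at its lowest located minimum at ωB97M-V/def2-TZVP//B3LYP-D3(BJ)/def2-SVP in the gas phase by 5.9 kcal/mol, from 38.3 kcal/mol to 32.4 kcal/mol. On those figures, the E-alkene path is favoured over the Z-alkene path, of the paths computed.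

What tells the two saddle points apart? Start with what they share: the two paths are about the same in the mean share of their change in bond order that the two breaking bonds have made, the charge on C5, the charge on C3 and the synchronicity, all at the transition state. S7 is the atom that departs with its two oxygens, and its charge is the next thing to look at. The charge on S7 at the E-alkene transition state, 1.52 e, is more positive than that at the Z-alkene transition state, 1.49 e.

And where does each path end, once the diene and sulfur dioxide have separated? The reaction energy in electronic energy between the separate, relaxed molecules of the two sides at ωB97M-V/def2-TZVP//B3LYP-D3(BJ)/def2-SVP in the gas phase on the Z-alkene path, 20.7 kcal/mol, is higher than that on the E-alkene path, 18.2 kcal/mol.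

One more pair of barriers remains to be placed beside the first pair. The barrier in electronic energy above the reactant at its lowest located minimum at B3LYP-D3(BJ)/def2-SVP in the gas phase on the E-alkene path, 19.5 kcal/mol, is lower than that on the Z-alkene path, 23.8 kcal/mol.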